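Both sides of this step carry the same bonds, and start and end are drawn alike. I take the first drawing: `[cH:1]1nc2[c:9]([cH:10]ccc2)[n:3]1-[c:7]1[c:8](c2n(CC)cc(c(=O)c2c[c:2]1[F:4])C(=O)O)[F:6]`, compound P. Its moving part is N3-C7, with N3 in a five-membered ring and C7 in a six-membered ring. That ring is fused to a second one, which holds the ketone, the acid and the ethyl group. Now the second drawing: `c1(cn(nc1)-c1[nH]c(=O)c2c(cnn2Cc2c[c:19]([c:18]([cH:13]c2)-[c:14]2[c:15](ccc[cH:12]2)[F:16])[F:17])n1)C(=O)O`, compound Q. Its moving part is C14-C18, and both atoms sit in six-membered rings. I see one shared pattern: each axis is a single bond joining two aromatic rings. What differs is one end, a ring nitrogen in compound P and a carbon in compound Q, with a five-membered ring in place of a six-membered one. In each the step is a turn about the bond that joins two aromatic rings, by way of the flat form. I want numbers, and I take them all from one calculation. The coordinates and energies are those of a neural network potential, OrbMol v2. I start with compound P and list the neighbours. Next to the axis of compound P, C2 bears a fluorine, C8 bears a fluorine, C9 belongs to a fused ring and C1 bears a hydrogen. Which edge meets which at the top? At the saddle point C9 of compound P faces C8 and C1 faces C2. The torsion C9-N3-C7-C2 of compound P measures 180° in the transition structure. At the saddle point the twist of one ring against the other of compound P comes to 2°; it is about 60° in the first minimum and about 60° in the second minimum. I check the tight spots edge by edge. Where C9 of compound P passes C8, H10···F6 closes to 1.93 Å at the saddle point. On the edge where C1 of compound P faces C2, the closest contact at the saddle point is H1···F4 at 1.89 Å. Bond and angle come next. N3-C7 of compound P is 1.40 Å in the first minimum, 1.43 Å in the transition state and 1.41 Å in the second minimum. The angle N3-C7-C2 of compound P moves from 122° through 123° at the saddle to 121°. I run through compound Q in the same order. Around C14-C18 of compound Q, C19 bears a fluorine, C13 bears a hydrogen, C15 bears a fluorine and C12 bears a hydrogen. At the saddle point C15 of compound Q faces C13 and C12 faces C19. The torsion C15-C14-C18-C19 of compound Q is 180° at the saddle point. In the first minimum the twist of one ring against the other of compound Q is about 50°, at the saddle point 0°, in the second minimum about 50°. Here both edges carry a fluorine facing a hydrogen. Where C15 of compound Q passes C13, F16···H13 closes to 1.98 Å at the transition state. Where C12 of compound Q passes C19, H12···F17 closes to 1.98 Å at the saddle point. I finish the geometry with the axis. C14-C18 of compound Q is 1.48 Å in the first minimum, 1.50 Å at the saddle point and 1.48 Å in the second minimum. The angle C14-C18-C19 of compound Q moves from 122° through 124° at the saddle point to 122°. Now I turn to the energies. Counting starts at the starting minimum, with gas-phase electronic energy. I read off a climb of 14.9 kcal/mol to the saddle point for compound P and a barrier of 5.7 kcal/mol for compound Q. A single starting conformer stands behind each barrier. The end minus the start of compound P is 0.2 kcal/mol, too little to call one the lower. The end minus the start of compound Q comes to 0.2 kcal/mol, and the two count as level. I set the pair side by side. Compound Q passes over a barrier 9.2 kcal/mol lower than that of compound P. I look back over both drawings, away from the axis. In compound Q a methylene link leads from the ring of C18 to a fused pair of five- and six-membered rings, and that pair bears a pyrazole with its acid. The molecules differ in more than the groups next to the axis. I keep that in view as I weigh the gap. The potential aims to copy ωB97M-V in def2-TZVPD. I also note the route I am holding. One way over the top was computed for each molecule, and others may exist.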